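In `C1CC1[N+:1](=[CH2:6])[O-:4].CC(=O)OCC[C:7]#[CH:3]>>CC(=O)OCC[C:7]1=[CH:3][CH2:6][N:1](C2CC2)[O:4]1` two new bonds have to be made, C6-C3 and O4-C7. C6-N1 drops to a single bond, and C3-C7, triple in the alkyne, is drawn double in the product. The step drawn here, read from left to right, is a 1,3-dipolar cycloaddition of a nitrone to an alkyne.

Read the partners atom by atom. N1 carries the cyclopropyl group, the methylene end C6 and O4, with a formal positive charge on N1 and a formal negative charge on O4. C3 is the terminal carbon of the alkyne and keeps its hydrogen. C7 carries the two-carbon chain that ends in the ester group. The new ring of the product holds five atoms: C7, C3, C6, N1 and O4.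

The saddle point and the minima on both sides were optimised at B3LYP-D3(BJ)/def2-SVP in the gas phase, and at the saddle point the reacting atoms form a ring of five atoms. Every other level here is a single point on those geometries. Two questions are open. How high is the barrier at each level? How large is the shift at each single point against the geometry's own level?

To begin with the convention, unless the sentence names something else, read every energy as electronic energy at B3LYP-D3(BJ)/def2-SVP in the gas phase and every barrier as measured from the separated molecules. The climb from the two reactants to the saddle point comes out as a 6.5 kcal/mol barrier above the separated molecules, in electronic energy at B3LYP-D3(BJ)/def2-SVP in the gas phase. The first single point on that structure yields a 14.6 kcal/mol barrier above the separated molecules, in electronic energy at B3LYP/6-31G(d)//B3LYP-D3(BJ)/def2-SVP in the gas phase. The second single point yields a 13.3 kcal/mol barrier above the separated molecules, in electronic energy at ωB97X-D/6-311+G(d,p)//B3LYP-D3(BJ)/def2-SVP in the gas phase.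

Now the whole step, from the nitrone and the alkyne to the five-membered ring. The optimised minima give a -52.2 kcal/mol reaction energy between the separate, relaxed molecules of the two sides, in electronic energy at B3LYP-D3(BJ)/def2-SVP in the gas phase. The first single point yields a -48.0 kcal/mol reaction energy between the separate, relaxed molecules of the two sides, in electronic energy at B3LYP/6-31G(d)//B3LYP-D3(BJ)/def2-SVP in the gas phase. The second yields a -51.5 kcal/mol reaction energy between the separate, relaxed molecules of the two sides, in electronic energy at ωB97X-D/6-311+G(d,p)//B3LYP-D3(BJ)/def2-SVP in the gas phase.

What, then, is the shift in the barrier, taken in the same order of levels? Going from B3LYP-D3(BJ)/def2-SVP to B3LYP/6-31G(d)//B3LYP-D3(BJ)/def2-SVP, in electronic energy in the gas phase, raises the barrier, counted from the separated molecules, by 8.1 kcal/mol. For the second single point, going from B3LYP-D3(BJ)/def2-SVP to ωB97X-D/6-311+G(d,p)//B3LYP-D3(BJ)/def2-SVP, in electronic energy in the gas phase, raises the barrier, counted from the separated molecules, by 6.8 kcal/mol.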